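The step under discussion is `O=C[C:4](C=O)=[S+:8][O-:5].c1coc([C:9]#[CH:6])n1>>O=C[C:4]1(C=O)[S:8][O:5][CH:6]=[C:9]1c1ncco1`. Two aldehyde groups sit on C4, which is doubly bonded to S8, and S8 also bears O5, with a formal positive charge on sulfur and a formal negative charge on oxygen. On the other side, C9 carries an oxazole ring, C6 carries a hydrogen, and a triple bond joins these two carbons.

As drawn, from left to right, this step is a 1,3-dipolar cycloaddition of a sulfine (a thiocarbonyl oxide) to an alkyne.

Partner A is `O=C[C:4](C=O)=[S+:8][O-:5]`, which bears C4, O5 and S8, and partner B is `[CH:6]#[C:9]c1ncco1`, which bears C6 and C9.

Two bonds form, C4-C9 and O5-C6. The product, `O=C[C:4]1(C=O)[S:8][O:5][CH:6]=[C:9]1c1ncco1`, holds a five-membered ring. C4-S8 drops to a single bond, and C9-C6 is drawn as a double bond in the product. Several questions are open from the drawing alone. How far has each new bond come at the saddle point? Which partner gives electrons to the other? What does it cost to bend each partner into shape? How high is the barrier, and where does the step end?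

The optimised saddle point, with a single imaginary frequency of 446i cm-1, has 2.35 Å for C4-C9 and 1.95 Å for O5-C6 at the transition state. For comparison, the path closes with a C4-C9 distance of 1.52 Å at the product end of the path and an O5-C6 distance of 1.34 Å.

The charges are IAO charges and the bond orders are of Wiberg's kind, in the IAO basis, at B3LYP-D3(BJ)/def2-SVP. In the calculation, C4-C9 has made 27% of its change in bond order at the transition state, and O5-C6 has made 35% of its change in bond order. The bonds of the starting skeleton are in play as well, with a bond order of 1.29 for C4-S8, a bond order of 2.33 for C9-C6 and a bond order of 1.16 for S8-O5. What does the motion across the saddle point stretch? C4-C9 makes up 36% of the stretching of the two forming bonds in the imaginary mode, and O5-C6 makes up 64% of the stretching of the two forming bonds in the imaginary mode. The structure has a synchronicity of 0.87 at the transition state. This is an early transition state, and the path has a single stage.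

Now the direction of electron flow. Partner B has given up 0.06 e of charge at the transition state, and partner A has taken up 0.06 e of charge at the transition state. Which frontier pairing lies closer? The gap from the HOMO of partner B to the LUMO of partner A at B3LYP-D3(BJ)/def2-SVP, 2.4 eV, is smaller than the gap from the HOMO of partner A to the LUMO of partner B at B3LYP-D3(BJ)/def2-SVP, 6.3 eV.

The energies remain. The level is ωB97M-V/def2-TZVP//B3LYP-D3(BJ)/def2-SVP in the gas phase, the energies are given in electronic energy and a barrier is counted from the separated molecules, unless something else is named. How high is the barrier? In the calculation, level after level on the same structures (the saddle point and the minima on both sides, from B3LYP-D3(BJ)/def2-SVP), the barrier in electronic energy above the separated molecules in the gas phase reads 7.5 kcal/mol at B3LYP-D3(BJ)/def2-SVP, 16.7 kcal/mol at B3LYP/6-31G(d), 15.8 kcal/mol at B3LYP-D3(BJ)/def2-TZVP, 18.2 kcal/mol at M06-2X/def2-TZVP and 18.0 kcal/mol at ωB97M-V/def2-TZVP. What does the shaping of the partners cost? On the calculated surface, the 10.6 kcal/mol of electronic energy to distort partner A, the 11.2 kcal/mol of electronic energy to distort partner B and the electronic interaction energy of -14.3 kcal/mol between them add up to the barrier of 7.5 kcal/mol in electronic energy above the separated molecules at B3LYP-D3(BJ)/def2-SVP in the gas phase. Where does the step end? The computed path ends with a reaction energy of -56.8 kcal/mol between the separate, relaxed molecules of the two sides, in electronic energy at ωB97M-V/def2-TZVP//B3LYP-D3(BJ)/def2-SVP in the gas phase.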